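`CCOC(=O)[C:7](=[CH2:6])[CH2:9][N+:5](C)(C)[O-:8]>>CCOC(=O)[C:7]([CH2:6][O:8][N:5](C)C)=[CH2:9]`

`CC(C)(C)[C:7](=[CH2:6])[CH2:9][N+:5](C)(C)[O-:8]>>CC(C)(C)[C:7]([CH2:6][O:8][N:5](C)C)=[CH2:9]`

Read from left to right, both reactions drawn here are of one class: each is a [2,3]-Meisenheimer rearrangement of an allylic amine oxide.

In both the ethoxycarbonyl member and the tert-butyl member the core is the same: an allyl unit of C6, C7 and C9, with C6 a terminal methylene double-bonded to C7 and C9 a methylene joined to N5. N5 carries two methyl groups and O8; as drawn, N5 has the formal positive charge and O8 the formal negative one. The bond changes are also the same in both. C6-O8 forms. C9-N5 breaks. C6-C7 drops to a single bond, and C7-C9 rises to a double bond. The nitrogen-oxygen bond stays in place.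

One group is changed, and it sits on C7: an ethyl ester, attached through its carbonyl carbon, in the ethoxycarbonyl member; a quaternary carbon with three methyl groups in the tert-butyl member. C7 takes on no new neighbour and keeps both C6 and C9, the two atoms that trade partners, each directly bonded to it.

Each product is neutral: O8 links C6 to N5, N5 keeps its two methyl groups, and C9 is now the terminal methylene on C7, which still bears the group of its member.

A barrier means, for both members, the height above the reactant at its lowest located minimum; one set of geometries, from the gas phase, serves both media; the barriers are told in electronic energy, all of them at B3LYP-D3(BJ)/def2-SVP; gaps of 1.0 kcal/mol or less are left uncalled.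

The ethoxycarbonyl member's barrier stands at 9.7 kcal/mol and the tert-butyl member's at 14.3 kcal/mol in the gas phase; between the two lies a gap of 4.6 kcal/mol, the ethoxycarbonyl member being the lower.

In a conductor-like polarizable continuum model of acetonitrile the calculation gives 12.5 kcal/mol for the ethoxycarbonyl member and 18.1 kcal/mol for the tert-butyl member; between the two lies a gap of 5.6 kcal/mol, the ethoxycarbonyl member being the lower.

Between the gas phase and the conductor-like model of acetonitrile the two barriers move by +2.8 kcal/mol (the ethoxycarbonyl member) and +3.8 kcal/mol (the tert-butyl member); the tert-butyl member's barrier less the ethoxycarbonyl member's makes a gap of +4.6 kcal/mol before the change and of +5.6 kcal/mol after, a move of 1.0 kcal/mol.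

Across 40 counted pairs of 31 reactions in this class, the sizes of the moves have these medians: 4.6 kcal/mol for a barrier, 0.9 kcal/mol for a gap; for eight of ten gaps the move is 1.2 kcal/mol or less; counted over the 19 pairs whose gap is called in the gas phase: the same order in the conductor-like model of acetonitrile in 17, the other order in none, too close to call in 2; this pair is among those counted.

When a further pair of the class is taken up, the estimate of the gap in the conductor-like model of acetonitrile is the gap in the gas phase, to within 1.2 kcal/mol in eight cases of ten; a single barrier is another matter: its median move, 4.6 kcal/mol, is at least twice the gap's, 0.9 kcal/mol; these numbers leave aside how near the continuum model comes to the truth.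

The gap of this pair moves by 1.0 kcal/mol, which lies within the 1.2 kcal/mol of eight in ten; the ethoxycarbonyl member has the lower barrier in the gas phase and in the conductor-like model of acetonitrile alike: the order holds.

How often such an estimate holds was counted on some computed cases of the class; for further cases it may hold less often.

The gas-phase barriers are better taken from ωB97M-V/def2-TZVP, which on the same geometries gives 16.8 kcal/mol for the ethoxycarbonyl member and 23.9 kcal/mol for the tert-butyl member.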